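Start with the drawing: `CC(=O)O/[C:5]([CH3:3])=[CH:6]/[CH:8]=[O:1]>>CC(=O)O[C:5](=[CH2:3])/[CH:6]=[CH:8]\[OH:1]`. C5 carries two groups: the acetate oxygen and the methyl carbon C3, which holds H3. C5 is double-bonded to C6, C6 is joined to C8, and C8 is the aldehyde carbon with O1 on it. So H3 stands at one end of the chain C3, C5, C6, C8, O1 and the carbonyl oxygen at the other.

Which bonds have to change? H3-O1 forms and H3-C3 breaks. C3-C5 rises to a double bond, C5-C6 drops to a single bond, C6-C8 rises to a double bond, and C8-O1 drops to a single bond. The acetate stays on C5 throughout, and the product is the dienol `C=C(/C=C\O)OC(C)=O`. As drawn, from left to right, this step is a [1,5] sigmatropic shift of hydrogen from a methyl group, cis to the carbonyl group, to the oxygen of an enone or enal, giving a dienol.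

Note for later: the saddle point and the minima on both sides were optimised at B3LYP-D3(BJ)/def2-SVP, and every other level here is a single point on those geometries. Open questions: how high is the barrier for carrying H3 across to O1, and how far apart do the numbers lie from level to level? Convention for these notes: the level is B3LYP-D3(BJ)/def2-SVP in the gas phase, the energies are given in electronic energy and a barrier is counted from the reactant at its lowest located minimum, unless something else is named.

The geometry's own level comes first, with a barrier of 27.2 kcal/mol above the reactant at its lowest located minimum, in electronic energy at B3LYP-D3(BJ)/def2-SVP in the gas phase. The first single point gives a barrier of 25.4 kcal/mol above the reactant at its lowest located minimum, in electronic energy at PBE0-D3(BJ)/def2-SVP//B3LYP-D3(BJ)/def2-SVP in the gas phase. The second single point gives a barrier of 25.8 kcal/mol above the reactant at its lowest located minimum, in electronic energy at PBE0-D3(BJ)/def2-TZVP//B3LYP-D3(BJ)/def2-SVP in the gas phase.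

Where does the product lie relative to the reactant? Start again from the geometry's own level, with a reaction energy that comes to 8.2 kcal/mol between the reactant and the product, each at its lowest located minimum, in electronic energy at B3LYP-D3(BJ)/def2-SVP in the gas phase. Next on the list is a reaction energy that comes to 7.9 kcal/mol between the reactant and the product, each at its lowest located minimum, in electronic energy at PBE0-D3(BJ)/def2-SVP//B3LYP-D3(BJ)/def2-SVP in the gas phase. The list closes with a reaction energy that comes to 8.1 kcal/mol between the reactant and the product, each at its lowest located minimum, in electronic energy at PBE0-D3(BJ)/def2-TZVP//B3LYP-D3(BJ)/def2-SVP in the gas phase.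

Now the barrier shifts, in the same order of levels. With B3LYP-D3(BJ)/def2-SVP as the reference, PBE0-D3(BJ)/def2-SVP//B3LYP-D3(BJ)/def2-SVP gives a barrier, counted from the reactant at its lowest located minimum, that is 1.8 kcal/mol lower, in electronic energy in the gas phase. And for the second single point, with B3LYP-D3(BJ)/def2-SVP as the reference, PBE0-D3(BJ)/def2-TZVP//B3LYP-D3(BJ)/def2-SVP gives a barrier, counted from the reactant at its lowest located minimum, that is 1.4 kcal/mol lower, in electronic energy in the gas phase.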